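I start at the reactant end, with every bond still as drawn. One partner is `c1ccc([N+:1](=[CH2:6])[O-:4])cc1`. Its nitrogen N1 carries a phenyl ring, a formal positive charge, a double bond to the methylene carbon C6 and a single bond to the negatively charged oxygen O4. The other partner is `FC(F)(F)[C:2]#[CH:8]`. Its triple bond joins C2, which bears the trifluoromethyl group, to C8, which bears a hydrogen.

Now the product, `FC(F)(F)[C:2]1=[CH:8][CH2:6][N:1](c2ccccc2)[O:4]1`. I trace its ring atom by atom: C2, C8, C6, N1, O4, and back to C2. That is a ring of five atoms. I compare the two ends. C6-C8 forms. O4-C2 forms. C6-N1 drops to a single bond. C8-C2 drops to a double bond. The phenyl ring stays on N1 and the trifluoromethyl group stays on C2. The formal charges on N1 and O4 are gone in the product.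

At the transition state the reacting atoms form a ring of five atoms. I write down what is open. Does the path run through an intermediate? Where on the path does the transition state lie? How high is the barrier? How far has each new bond come at a given point?

I need conventions before I read anything. For the bonds, the bond orders are of Wiberg's kind, in the IAO basis. For the rest, energies are given in electronic energy at B3LYP-D3(BJ)/def2-SVP in the gas phase, unless something else is named, and a barrier is counted from the complex of the two partners.

I take the shape of the path as my starting question. In the calculation, the path runs in one stage. I commit to that and walk along it.

I stop on the climb and look at the two gaps that have to close, one at the carbon end of the nitrone and one at its oxygen end. Computed, at 24% of the stretch of the path in which the bonds change the electronic energy at B3LYP-D3(BJ)/def2-SVP in the gas phase is 5.7 kcal/mol above the complex of the two partners, with C6-C8 at 2.42 Å (bond order 0.18), O4-C2 at 2.26 Å (0.17).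

Next I want the top. Where is it? On this path the transition state comes at 37% of the stretch of the path in which the bonds change. And judged by how far the bond changes have come, the transition state is early.

How high is it? The climb comes out as a 6.8 kcal/mol barrier in electronic energy above the complex of the two partners at B3LYP-D3(BJ)/def2-SVP in the gas phase. The second level on the same geometry gives a 9.6 kcal/mol barrier in electronic energy above the complex of the two partners at ωB97M-V/def2-TZVP//B3LYP-D3(BJ)/def2-SVP in the gas phase.

Now the pace of each new bond, taken one at a time. For the carbon-carbon contact, C6-C8 is half changed at 51% of the stretch of the path in which the bonds change. For the oxygen-carbon contact, O4-C2 is half changed at 59% of that stretch.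

I move on past the top toward the product end. What do the same two contacts look like there, and where does the energy stand? The optimised path shows that at 77% of the stretch of the path in which the bonds change the electronic energy at B3LYP-D3(BJ)/def2-SVP in the gas phase is 17.0 kcal/mol below the complex of the two partners, with C6-C8 at 1.73 Å (bond order 0.86), O4-C2 at 1.74 Å (0.75).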